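How high is the barrier when a hydrogen on cobalt passes to an alkene held on the same metal? The step is drawn as `[CoH:4]<-1(<-[P:5](C)(C)C)(<-[C-:2]#[O+])(<-[CH:3](CN2C(N(Cc3ccccc3)S(c3cscc23)(=O)=O)=O)=[CH2:1]1)<-[C-]#[O+]>>[Co:4](<-[P:5](C)(C)C)([CH2:1][CH2:3]CN1c2cscc2S(=O)(=O)N(C1=O)Cc1ccccc1)(<-[C-:2]#[O+])<-[C-]#[O+]`. In kind, the step is an insertion of an alkene into a cobalt-hydrogen bond that gives the linear alkyl. In the starting complex Co4 bears trimethylphosphine and two carbon monoxide ligands. Co4 also holds H4 and, side-on, the alkene C3-C1. A methylene group links C3 to the nitrogen of a ring fused to a thiophene, and that ring also carries a carbonyl group, a sulfonyl group and a nitrogen with a benzyl group. In the drawing of the end, C1 is bonded to Co4, C3 has become a methylene group, and both carbon monoxide ligands remain on the metal. The neural network potential OrbMol v2 supplied both geometries and energies; OrbMol v2 imitates ωB97M-V/def2-TZVPD, and a small network taught at this level on similar steps corrected energies and geometries alike. C3-H4 forms while Co4-H4 and Co4-C3 turn into an agostic contact. The drawing leaves several matters open. How does the alkene lie against the cobalt-hydrogen bond, and where does P5 stand? How far does H4 travel, and does the metal release it at the end? Do the other ligands on Co4 stay in place, and which spin state applies? At the start the alkene lies across the line from Co4 to H4, and at the saddle point it is still partly turned. At the start P5 stands beside H4 on Co4, and at the end it still stands beside H4. Co4-H4 is 1.47 Å at the start, 1.49 Å in the transition state and 1.75 Å at the end. C3-H4 is 1.65 Å at the saddle point and 1.17 Å at the end. At the end H4 and C3 are held by Co4 in an agostic contact that is not drawn. Co4-C3 is 2.07 Å at the start, 2.10 Å at the transition state and 2.22 Å at the end. C3-C1 runs from 1.39 Å at the start to 1.41 Å at the transition state and to 1.50 Å at the end. Co4-C1 is 2.05 Å at the saddle point and 1.95 Å at the end. Co4-P5 is 2.17 Å at the start, 2.20 Å at the saddle and 2.21 Å at the end. At the start Co4-C2 is 1.79 Å, at the transition state 1.76 Å, at the end 1.74 Å. The complex was treated as a singlet at all three points. One arrangement of the ligands was computed, and no other reactive group of the molecule was tried. The scale is gas-phase electronic energy, from the first minimum. The step passes through a saddle point 9.0 kcal/mol above the start. The barrier belongs to one initial conformer. The end minus the start is -0.6 kcal/mol, too little to call one the lower. Electronic energies include no zero-point energy, while a hydrogen moves in this step. The other steps of the cycle were not computed. The drawing fixed which carbon ends on cobalt, and the calculation did not choose it.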